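In `[H]/N=[C:1](/OCC)[C:7]#[N:3]` the carbon C1 carries three groups: an imine nitrogen with its hydrogen, an ethoxy group bound through oxygen, and a cyano group. The cyano group is attached through its carbon, C7, and N3 is its outer end. In `CCO[C:1](=N)[N+:3]#[C-:7]` the imine nitrogen and the ethoxy group stand on C1 as they did, but the two-atom unit is turned round: N3 is now the atom on C1, drawn with a positive formal charge, and C7 is the outer end, drawn with a negative one.

Which bonds have to change for that? C1-C7 breaks and C1-N3 forms. Nothing else in the drawn skeleton moves; the ethyl chain and the N-H bond are bystanders. The whole step is `[H]/N=[C:1](/OCC)[C:7]#[N:3]>>CCO[C:1](=N)[N+:3]#[C-:7]`.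

What does the saddle point look like? C1, C7 and N3 are the reacting atoms, and at the transition state they form a ring of three atoms, with the two-atom unit held to C1 by both of its ends.

How high is the climb to that point, and where does the path end? An energy needs its convention stated beforehand: barriers are counted from the minimum at the reactant end of the path; unless something else is named they are given in electronic energy, in the gas phase, at B3LYP-D3(BJ)/def2-SVP. The saddle point and both minima were optimised at this level, and there the search yields a barrier of 54.2 kcal/mol in electronic energy above the minimum at the reactant end of the path at B3LYP-D3(BJ)/def2-SVP in the gas phase. For the isocyanide end of the path the same treatment gives a reaction energy of 15.2 kcal/mol in electronic energy between the minima at the two ends of the path at B3LYP-D3(BJ)/def2-SVP in the gas phase.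

What does the dispersion term contribute to this number? Leaving it out on the same structures leads to a barrier of 54.1 kcal/mol in electronic energy above the minimum at the reactant end of the path at B3LYP/def2-SVP//B3LYP-D3(BJ)/def2-SVP in the gas phase. In the computed comparison, at B3LYP-D3(BJ)/def2-SVP, in electronic energy, the D3(BJ) dispersion term moves the barrier, counted from the minimum at the reactant end of the path, by 0.0 kcal/mol, which counts as about the same. The reaction energy is then a reaction energy of 15.4 kcal/mol in electronic energy between the minima at the two ends of the path at B3LYP/def2-SVP//B3LYP-D3(BJ)/def2-SVP in the gas phase.

What does the next level make of the same structures? A single point on each of them produces a barrier of 49.4 kcal/mol in electronic energy above the minimum at the reactant end of the path at M06-2X/def2-TZVP//B3LYP-D3(BJ)/def2-SVP in the gas phase. Set against the geometry's own level, in electronic energy in the gas phase, the change from B3LYP-D3(BJ)/def2-SVP to M06-2X/def2-TZVP//B3LYP-D3(BJ)/def2-SVP lowers the barrier, counted from the minimum at the reactant end of the path, by 4.8 kcal/mol. Between the two ends of the path it comes to a reaction energy of 14.6 kcal/mol in electronic energy between the minima at the two ends of the path at M06-2X/def2-TZVP//B3LYP-D3(BJ)/def2-SVP in the gas phase.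

And the remaining level? Between the two minima it has a reaction energy of 15.0 kcal/mol in electronic energy between the minima at the two ends of the path at ωB97M-V/def2-TZVP//B3LYP-D3(BJ)/def2-SVP in the gas phase. For the climb the result is a barrier of 49.0 kcal/mol in electronic energy above the minimum at the reactant end of the path at ωB97M-V/def2-TZVP//B3LYP-D3(BJ)/def2-SVP in the gas phase. Against the level of the geometry, in electronic energy in the gas phase, the change from B3LYP-D3(BJ)/def2-SVP to ωB97M-V/def2-TZVP//B3LYP-D3(BJ)/def2-SVP lowers the barrier, counted from the minimum at the reactant end of the path, by 5.2 kcal/mol.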